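The forecaster could see the two structures, the bonds that change, the level and the medium, and no number of the calculation. The reactant `[C-:8]#[N+:1][c:2]1ccc(C#N)cc1` is a six-membered carbon ring with two groups in para positions. One is a cyano group. The other is an isocyanide group, whose nitrogen N1 sits on the ring carbon C2 and bears the formal positive charge, while its terminal carbon C8 bears the formal negative one. The product `N#Cc1cc[c:2]([C:8]#[N:1])cc1` has a cyano group on each side of the ring, with C8 now on C2 and N1 at the outer end. C2-C8 forms and C2-N1 breaks, in the same step. That much a drawing gives. It leaves three things open: how high the climb is, how long the two bonds are at its top, and where along the path that top lies. Each of these has to be known before anything can be said about this step.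

The forecaster pictured C2 bridging N1 and C8 at the transition state. It reasoned that the cyano group across the ring would make the ring poor in electrons and a less willing migrating group. It argued that a bridging C2 with some positive character would suffer from that, so the barrier should sit slightly above that of a plain aryl isocyanide. The forecaster judged the reaction strongly favourable and concluded that the transition state should be early, close to the isocyanide. It expected both bonds to be long and alike in length there. The breaking C2-N1 bond should be stretched only moderately, and the forming C2-C8 bond should still be longer than a normal single bond.

What does the calculation say? Before any height means anything, its terms have to be fixed: what follows is free energy (low modes after Grimme, 1 atm) at ωB97M-V/def2-TZVP on geometries from B3LYP-D3(BJ)/def2-SVP in the gas phase wherever nothing else is named, with each barrier counted from the minimum at the reactant end of the path. Next comes a question of shape, since a path may hold a resting point between its ends. Is there an intermediate to reckon with, or a single climb? The path runs in one stage. How high is that climb? For this migration the calculation gives a 35.5 kcal/mol barrier in free energy (low modes after Grimme, 1 atm) above the minimum at the reactant end of the path at ωB97M-V/def2-TZVP//B3LYP-D3(BJ)/def2-SVP in the gas phase. The blind forecast of 38.0 kcal/mol for the barrier in free energy (low modes after Grimme, 1 atm) above the minimum at the reactant end of the path at ωB97M-V/def2-TZVP//B3LYP-D3(BJ)/def2-SVP in the gas phase was 2.5 kcal/mol too high. The far end of the path needs its own number, and there the calculation places a reaction energy of -18.3 kcal/mol in free energy (low modes after Grimme, 1 atm) between the minima at the two ends of the path at ωB97M-V/def2-TZVP//B3LYP-D3(BJ)/def2-SVP in the gas phase.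

Now the geometry. A distance at the top of the path says little until one knows where the bond stands at its end of the path, so each bond needs a reference. The bond that must break starts out with C2-N1 measuring 1.38 Å at the reactant end of the path. The optimised structure then has C2-N1 measuring 1.76 Å at the transition state. The forecast of 1.85 Å for C2-N1 was 0.09 Å too long, which counts as a hit. The new bond needs the same treatment, and here the reference lies at the other end: the path closes on C2-C8 measuring 1.44 Å at the product end of the path. The saddle structure holds C2-C8 measuring 1.64 Å at the transition state. The forecast of 1.95 Å for C2-C8 was 0.31 Å too long.

Distances are one measure, and a sceptic wants a second. One more scale has to be fixed for that: bond orders are Wiberg bond orders in the IAO basis and charges are IAO charges, at B3LYP-D3(BJ)/def2-SVP. On this scale the optimised structure shows a bond order of 0.67 for C2-C8 at the transition state and a bond order of 0.47 for C2-N1. Set against the two ends of the path, C2-C8 has made 61% of its change in bond order, and C2-N1 has made 58% of its change in bond order. On average the two forming and breaking bonds stand at 59% of their change in bond order, with a synchronicity of 0.97 at the transition state. Where, then, does the saddle point stand between reactant and product? The blind forecast that the transition state would be early does not hold: the saddle point is central.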